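`Fc1cccc(-c2cn[c:1]([N:2]=[N+:9]=[N-:8])[n:5]c2)c1`

Study notes, azide on a pyrimidine ring. The reacting carbon C1 is the ring carbon that carries the azide group, and it sits between two ring nitrogens, N5 and an unlabelled one. The azide is attached through N2, runs on to N9 and ends in N8; as drawn, N9 bears a formal plus charge and N8 a formal minus charge. The six-membered ring holds two nitrogens and four carbons. The fluorophenyl group stands on the ring carbon opposite C1, with its fluorine meta to the link between the two rings. The two remaining ring carbons each bear a hydrogen.

Written out with labels, the step is `Fc1cccc(-c2cn[c:1]([N:2]=[N+:9]=[N-:8])[n:5]c2)c1>>Fc1cccc(-c2cn[c:1]3[n:2][n:9][n:8][n:5]3c2)c1`.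

Now read the two sides against each other. Both sides hold the same atoms, so reactant and product are isomers, and all three azide nitrogens stay on board. The end of the azide, N8, bonds to the ring nitrogen N5, and N5-N8 is the new bond. No bond breaks in this step as drawn. N5 has two bonded neighbours in the reactant and three in the product: C1, its ring carbon neighbour and N8. The product as drawn has a five-membered ring fused to the six-membered ring, with four nitrogens and one carbon in the new ring. The two rings share one carbon-nitrogen bond. Both formal charges of the azide are gone from the product as drawn, and the fluorophenyl group is untouched. C1-N2 is drawn single in the reactant and sits inside the new ring in the product.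

How high is the pass between these two structures?

Each number in a solvent rests on single points at the gas-phase geometries, in electronic energy at B3LYP-D3(BJ)/def2-SVP, and is set against the gas phase; the barrier is counted from the minimum at the reactant end of the path; up to 0.5 kcal/mol counts as about the same.

The calculation gives the closure of the new ring a barrier of 25.0 kcal/mol in the gas phase.

In acetonitrile the conductor-like model lowers the barrier by 2.1 kcal/mol and SMD lowers it by 3.1 kcal/mol.

In toluene the conductor-like model lowers the barrier by 1.1 kcal/mol and SMD lowers it by 1.7 kcal/mol.

Of the two solvents in the conductor-like model, acetonitrile gives the lower barrier, by 1.0 kcal/mol.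

Charges are IAO charges.

The labelled atoms are C1, the ring carbon bearing the azide, the azide nitrogens N2, N9 and N8, and the ring nitrogen N5; at them N5-N8 forms, C1-N2 gains double-bond character and N9-N8 changes its bond order.

Signs aside, the labelled atoms bear 0.38 e less charge at the transition state than at the reactant end of the path.

Take 100 steps computed alike whose labelled atoms bear over 0.10 e less charge, signs aside, at the transition state: acetonitrile in the conductor-like model lowers the barrier in 31 of them, leaves it about the same in 36 and raises it in 33; this step is among the 31 with the lower barrier; in SMD acetonitrile lowers this step's barrier.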